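Let us begin with what is drawn, here for the chloro member: `Cl[c:3]1o[cH:4][cH:8][cH:5]1.FC[CH:7]=[O:1]>>FC[C@@H:7]1[C@@:3]2(Cl)O[C@H:4]([CH:8]=[CH:5]2)[O:1]1`. The furan `Cl[c:3]1[cH:5][cH:8][cH:4]o1` carries a chlorine on C3, and `CC[c:3]1[cH:5][cH:8][cH:4]o1` carries an ethyl group on that same carbon. The aldehyde `[O:1]=[CH:7]CF` is the partner in both members, with a fluoromethyl group on C7, the carbonyl carbon. Two bonds form: C3-C7 and C4-O1. C3 and C4 are the two ring carbons that flank the furan oxygen. The one group we vary sits directly on an atom that gains a bond. In the drawn ring, C5-C8 rises to a double bond and C3-C5 and C8-C4 drop to single bonds. Outside the ring, C7-O1 drops to a single bond. The product of the chloro member, `FC[C@H:7]1[O:1][C@H:4]2[CH:8]=[CH:5][C@:3]1(Cl)O2`, is a bicycle with C3 and C4 as its bridgeheads.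

What should a group on C3 do to the barrier? The forecaster reasoned that the furan would give electrons to the aldehyde. It reasoned that a more nucleophilic furan should have the lower barrier. The forecaster thought that the ethyl group would add electron density at C3 and help the attack on C7. The forecaster argued that the chlorine would pull electron density away from C3. The forecaster judged that lone-pair donation from the chlorine would offset this only in part. The forecaster concluded that the ethyl member would have the lower barrier, and it guessed a size for the gap.

Here the level is ωB97M-V/def2-TZVP//B3LYP-D3(BJ)/def2-SVP in the gas phase, energies are told in electronic energy and a barrier is measured from the separated molecules, save where something else is named. The blind forecast that the ethyl member would have the lower barrier holds: the barrier in electronic energy above the separated molecules at ωB97M-V/def2-TZVP//B3LYP-D3(BJ)/def2-SVP in the gas phase for the ethyl member, 20.2 kcal/mol, is lower than that for the chloro member, 21.6 kcal/mol. On the size of the gap, the blind forecast of 2.0 kcal/mol for the gap by which the ethyl member would lie below the other, both barriers taken in electronic energy above the separated molecules at ωB97M-V/def2-TZVP//B3LYP-D3(BJ)/def2-SVP in the gas phase, came out 0.6 kcal/mol too large, which counts as a hit. For the two members on the board, the barrier in electronic energy above the separated molecules at ωB97M-V/def2-TZVP//B3LYP-D3(BJ)/def2-SVP in the gas phase of the chloro member lies 1.4 kcal/mol above that of the ethyl member.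

Now we go to each transition state. Both groups sit on C3, the atom that gains the bond to C7. Our questions start with C3-C7 and go on to C4-O1, and then to the atoms at their ends. We fix our terms for this part of the board: bond orders are Wiberg bond orders in the IAO basis and charges are IAO charges, at B3LYP-D3(BJ)/def2-SVP. Across those bonds and three of their atoms, the two members are about the same in the share of its change in bond order that C3-C7 has made, the share of its change in bond order that C4-O1 has made, the charge on C4, the charge on C7 and the charge on O1, all at the transition state. That leaves C3, the carbon with the group on it: the charge on C3 at the transition state of the ethyl member, 0.18 e, is more positive than that at the transition state of the chloro member, 0.14 e. On the path as a whole, the transition state is central in both members. Where the step ends, the reaction energy in electronic energy between the separate, relaxed molecules of the two sides at ωB97M-V/def2-TZVP//B3LYP-D3(BJ)/def2-SVP in the gas phase for the ethyl member, -1.9 kcal/mol, and that for the chloro member, -2.2 kcal/mol, are about the same. We close the board with a second pair of barriers: the barrier in electronic energy above the separated molecules at B3LYP-D3(BJ)/def2-SVP in the gas phase for the ethyl member, 17.6 kcal/mol, is lower than that for the chloro member, 19.4 kcal/mol.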